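What course does the step `CNC(=O)[C:1]([CH2:3][CH2:2][CH:4]=[CH2:7])=[CH2:5]>>CNC(=O)[C:1](=[CH2:3])[CH2:5][CH2:7][CH:4]=[CH2:2]` take, how high is its barrier, and where along the path does its transition state lie?

The methyl amide group sits on C1, the only reacting atom that carries anything besides carbon neighbours of the chain and hydrogen. C1 is double-bonded to the methylene end C5 and singly bonded to C3. C3 is joined to C2, C2 is joined to C4, and C4 is double-bonded to the methylene end C7. The six atoms thus make one open chain with a double bond at each end. C7-C5 forms and C2-C3 breaks. C4-C2 rises to a double bond and C3-C1 rises to a double bond, while C7-C4 drops to a single bond and C1-C5 drops to a single bond. The step drawn here, read from left to right, is a Cope rearrangement. At the transition state the reacting atoms C1, C3, C2, C4, C7 and C5 form a ring of six atoms, a boat.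

The forecaster reasoned that the same compound would stand on both sides of the step, and that the transition state should then lie at the midpoint. The forecaster concluded that C2-C3 and C7-C5 should change together and that the transition state should be central. The forecaster expected a path in one stage through one saddle point, on the mistaken premise that the amide group on C1 would stabilise no diradical or zwitterion; it can in fact stabilise a radical or a negative charge on C1 by conjugation. The forecaster judged that the boat should raise the barrier because the two three-carbon halves would be eclipsed, and that the amide group on C1 should partly offset this.

Now the calculated path. For all that comes, the level is B3LYP-D3(BJ)/def2-SVP in the gas phase and the energies are given in electronic energy, unless something else is named; a barrier is counted from the minimum at the reactant end of the path. Throughout, by bond order is meant the Wiberg bond order in the IAO basis, by charge the IAO charge. The bonds to follow are C7-C5 and C2-C3: 4% into the stretch of the path in which the bonds change, the electronic energy at B3LYP-D3(BJ)/def2-SVP in the gas phase stands at 19.1 kcal/mol above the minimum at the reactant end of the path; C7-C5 is 2.61 Å long (bond order 0.04), C2-C3 is 1.67 Å long (0.90).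

Where does the transition state lie? The transition state comes at 50% of the stretch of the path in which the bonds change. The blind forecast that the transition state would be central holds: judged by how far the bond changes have come at the transition state, 50% on average (under 40% early, over 60% late), the transition state is central; the per cent of the stretch says where it lies on the way, which is another measure.

How high is the barrier? The calculation gives a 46.2 kcal/mol barrier in electronic energy above the minimum at the reactant end of the path at ωB97M-V/def2-TZVP//B3LYP-D3(BJ)/def2-SVP in the gas phase. The geometry's own level yields a 40.0 kcal/mol barrier in electronic energy above the minimum at the reactant end of the path at B3LYP-D3(BJ)/def2-SVP in the gas phase. The blind forecast of 39.0 kcal/mol for the barrier in electronic energy above the minimum at the reactant end of the path at B3LYP-D3(BJ)/def2-SVP in the gas phase was 1.0 kcal/mol too low, which counts as a hit.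

Do C7-C5 and C2-C3 change together or one after the other? The blind forecast that the two bonds would change together along the path has the numbers leaning against it: they put C2-C3 ahead of C7-C5, though not by enough on every measure for a firm call. For the two bonds singly, C2-C3 reaches half of its change at 45% of the stretch of the path in which the bonds change, and C7-C5 reaches half of its change at 55% of that stretch.

Next, the profile as a whole. The blind forecast that the path would run in one stage holds: along the path the bonds change in one stage.

Back to C7-C5 and C2-C3 on the far side of the saddle point: 96% into the stretch of the path in which the bonds change, the electronic energy at B3LYP-D3(BJ)/def2-SVP in the gas phase stands at 19.6 kcal/mol above the minimum at the reactant end of the path; C7-C5 is 1.67 Å long (bond order 0.91), C2-C3 is 2.60 Å long (0.05).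

At 96% of that stretch the path is not yet at its end: the energy there lies 17.5 kcal/mol above the minimum at the product end of the path. The calculation finds a reaction energy of 2.1 kcal/mol in electronic energy between the minima at the two ends of the path at B3LYP-D3(BJ)/def2-SVP in the gas phase.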